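`C=C(C)[N:6](O)[O:1][CH3:4]`

Nitrogen N6 of `C=C(C)[N:6](O)[O:1][CH3:4]` carries a hydroxy group, an isopropenyl group and a methoxy group whose oxygen is O1 and whose methyl carbon is C4, and the step leads to `C=C(C)[N+:6](O)([O-:1])[CH3:4]`. The steps of one class all share one pattern of changing bonds between the same elements; in this step a carbon-nitrogen bond forms and a carbon-oxygen bond breaks; the members are steps that start from one molecule, taken from two public data sets and computed anew. The sorting looks at the changing bonds and at which of them share an atom, at nothing beyond in the molecule; the members hold up to 10 non-hydrogen atoms. The reacting atoms are three: C4, O1 and N6. C4 bears three hydrogens, and O1 is its only bond partner beside them. O1 stands between C4 and N6 and carries no formal charge, and N6 has three single bonds and no formal charge as well. The carbon attached to N6 is an alkene carbon, which also bears a methyl group and the methylene end of the double bond. Two of the three neighbours of N6 are oxygen atoms, O1 and the hydroxy oxygen. In the step, C4-O1 breaks and the new bond C4-N6 forms, which takes the methyl group from O1 to its neighbour N6. At the saddle point C4, O1 and N6 form a ring of three atoms. New in the product is the methyl group on N6, which now bears a formal positive charge, while O1, bonded to N6 alone, bears a formal negative charge. Both barriers count from the minimum at the reactant end of the path, at B3LYP-D3(BJ)/def2-SVP in the gas phase, with geometries and harmonic frequencies of that level; in this class one molecule passes through the saddle point. No vibration is ever at rest; what all of them keep at absolute zero is the zero-point energy, and its change enters the barrier. For this step the calculation gives 71.0 kcal/mol in electronic energy and 68.6 kcal/mol with zero-point energy: its correction is -2.4 kcal/mol. 111 steps of the class are counted: their median correction is -1.9 kcal/mol, and four of five run from -2.2 kcal/mol to -1.4 kcal/mol; this step's correction lies under that range. For a further step of the class: its electronic barrier less 1.9 kcal/mol, margin 0.5 kcal/mol: enough in at least four of five counted steps. Checked on this step itself: 69.1 kcal/mol from the rule, 68.6 kcal/mol from the calculation, a distance of 0.5 kcal/mol, inside the margin; the margin is the greater distance from the median to an end of the range, so a step past the end nearer the median may still fall inside it.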